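Which bonds have to be made and which have to be broken in `C=C[C:5]#[N+:9][O-:6].O=C[C:4](Cl)=[CH2:3]>>C=C[C:5]1=[N:9][O:6][C@@:4](Cl)(C=O)[CH2:3]1`? Two bonds have to be made: C5-C3 and O6-C4. And broken? No bond breaks outright: every atom on the left keeps its old neighbours on the right. What you find instead is a change of order at two drawn bonds. C5-N9 is a triple bond on the left and drops to a double bond. C3-C4 is a double bond on the left and drops to a single bond.

Now take the partners in turn. What is the molecule with the labels C5, N9 and O6? It is a nitrile oxide: the three atoms stand in a chain, C5 bonded to N9 and N9 bonded to O6, with a vinyl group on C5. N9 carries a formal positive charge and O6 a formal negative charge. And the other partner? It is an alkene with a methylene end, C3, and a second carbon, C4, that holds a chlorine atom and an aldehyde group.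

Which end meets which? The drawn product tells you: C5 is bonded to the methylene carbon C3, and O6 is bonded to C4. Count around the product's ring and you pass C5, N9, O6, C4 and C3: five atoms. N9 and O6 stand neutral there. C4 now holds four different groups: O6, C3, the chlorine atom and the aldehyde group. The vinyl group stays on C5, outside the ring, with its double bond drawn as it was.

How does the step pass from one side to the other? Through a single saddle point, where the reacting atoms form a ring of five atoms, and the aldehyde's carbonyl group is s-cis to the reacting C3-C4 double bond. How high is that saddle point?

Energies are electronic, at B3LYP-D3(BJ)/def2-SVP; the barrier is counted from the complex of the two partners; each number in a solvent rests on single points at the gas-phase geometries and is set against the gas phase; 0.5 kcal/mol or less counts as about the same. The calculation gives a barrier of 12.2 kcal/mol in the gas phase. The conductor-like model lowers the barrier by 1.3 kcal/mol in acetonitrile and lowers it by 0.7 kcal/mol in toluene. SMD lowers the barrier by 1.6 kcal/mol in acetonitrile and lowers it by 0.7 kcal/mol in toluene. The conductor-like model and SMD lie within 0.5 kcal/mol of each other in the barrier, for each solvent. The charges are IAO charges. The labelled atoms are, as drawn, the nitrile oxide carbon C5, its nitrogen N9 and oxygen O6, the methylene carbon C3 and the chlorine-bearing carbon C4; C5-C3 and O6-C4 form, C5-N9 drops to a double bond and C3-C4 drops to a single bond. Signs aside, the labelled atoms bear about as much charge at the transition state as at the reactant end of the path: within 0.10 e. In every 100 of the 8,461 steps computed alike whose labelled atoms bear about as much charge, signs aside, at the transition state, within 0.10 e, acetonitrile in the conductor-like model lowers the barrier in 54, raises it in 13 and leaves it about the same in 33: this step belongs to the 54 with the lower barrier; in SMD acetonitrile lowers this step's barrier.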